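What can be read off the drawings before any energy is asked for? The diene `[CH2:3]=[CH:9][C:6](=[CH2:2])Br` carries bromine on C6, an inner carbon of its four-carbon chain, and both of its ends, C2 and C3, are methylene groups. The aldehyde `[O:5]=[CH:8]C(F)(F)F` carries a trifluoromethyl group on the carbonyl carbon C8, next to O5. The product `FC(F)(F)[C@H:8]1[CH2:3][CH:9]=[C:6](Br)[CH2:2][O:5]1` is a six-membered ring containing one oxygen. To reach it, C3-C8 forms and C2-O5 forms, while C9-C6 rises to a double bond and C3-C9, C2-C6 and C8-O5 drop to single bonds. The reacting atoms make a ring of six at the saddle point, and the path is the endo one.

How high would one place the saddle point from this alone? The forecaster reasoned that the trifluoromethyl group pulls electron density from the carbonyl carbon and makes the aldehyde a better acceptor than a plain one. It reasoned that the gap between the filled orbital of the diene and the empty orbital of the aldehyde should then shrink, so the barrier was expected to lie below that of an unactivated carbonyl partner. For the reaction energy the forecaster argued that two new sigma bonds replace two pi bonds, and it expected a release of energy smaller than in an all-carbon ring closure.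

A number needs a convention before it means anything: energies are given in electronic energy at ωB97M-V/def2-TZVP//B3LYP-D3(BJ)/def2-SVP in the gas phase, unless something else is named, and a barrier is counted from the separated molecules. Under that convention the calculation finds an 18.7 kcal/mol barrier in electronic energy above the separated molecules at ωB97M-V/def2-TZVP//B3LYP-D3(BJ)/def2-SVP in the gas phase. On the height of the saddle point: the blind forecast of 22.0 kcal/mol for the barrier in electronic energy above the separated molecules at ωB97M-V/def2-TZVP//B3LYP-D3(BJ)/def2-SVP in the gas phase was 3.3 kcal/mol too high. The two sides of the equation are separated by a -36.5 kcal/mol reaction energy in electronic energy between the separate, relaxed molecules of the two sides at ωB97M-V/def2-TZVP//B3LYP-D3(BJ)/def2-SVP in the gas phase. The blind forecast of -21.0 kcal/mol for the reaction energy in electronic energy between the separate, relaxed molecules of the two sides at ωB97M-V/def2-TZVP//B3LYP-D3(BJ)/def2-SVP in the gas phase was 15.5 kcal/mol too high.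

Which kind of energy is meant? With vibrations included at their lowest level, the same saddle point gives a 20.7 kcal/mol barrier in electronic energy with zero-point energy above the separated molecules at ωB97M-V/def2-TZVP//B3LYP-D3(BJ)/def2-SVP in the gas phase. The thermal step beyond that yields a 19.7 kcal/mol barrier in enthalpy above the separated molecules at ωB97M-V/def2-TZVP//B3LYP-D3(BJ)/def2-SVP in the gas phase. The free energy comes out as a 34.2 kcal/mol barrier in free energy (harmonic, 1 atm) above the separated molecules at ωB97M-V/def2-TZVP//B3LYP-D3(BJ)/def2-SVP in the gas phase. What do the softest vibrations do to it? Treated separately, they lead to a 34.9 kcal/mol barrier in free energy (low modes after Grimme, 1 atm) above the separated molecules at ωB97M-V/def2-TZVP//B3LYP-D3(BJ)/def2-SVP in the gas phase. The standard state of a free energy for dissolved species is a fixed reference concentration of each species, in place of a fixed reference pressure. Quoted for that state, the harmonic value is a 32.3 kcal/mol barrier in free energy (harmonic, 1 M) above the separated molecules at ωB97M-V/def2-TZVP//B3LYP-D3(BJ)/def2-SVP in the gas phase.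

From where is the count taken? The two partners can form a complex, and from it the computed climb is a 20.0 kcal/mol barrier in electronic energy above the complex of the two partners at ωB97M-V/def2-TZVP//B3LYP-D3(BJ)/def2-SVP in the gas phase.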